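The cyclopropyl member: `O=c1o[cH:2][cH:3][cH:9][c:8]1F.C1CC1[C:5]#[CH:4]>>O=C1O[C@@H:2]2[CH:3]=[CH:9][C@@:8]1(F)[CH:4]=[C:5]2C1CC1`. The hydrogen member: `O=c1o[cH:2][cH:3][cH:9][c:8]1F.[CH:4]#[CH:5]>>O=C1O[C@H:2]2[CH:3]=[CH:9][C@:8]1(F)[CH:4]=[CH:5]2`. Each of the two reactions drawn here, read from left to right, is a Diels-Alder reaction of a 2-pyrone with an alkyne.

What stays the same in both reactions is the pyrone, `O=c1o[cH:2][cH:3][cH:9][c:8]1F`, a six-membered ring that holds one oxygen and five carbons. The four carbons C2, C3, C9 and C8 make up its diene: C2 is bound to the ring oxygen, while C8 bears the fluorine and is bound to the carbonyl carbon. Each partner is a terminal alkyne with the triple bond C4-C5, and C4 carries a hydrogen in both. In both reactions, the new bonds C8-C4 and C2-C5 form, and no bond breaks. C3-C2 and C8-C9 each drop to a single bond, C9-C3 rises to a double bond, and C4-C5 becomes a double bond. The one group that is changed stands on C5, an atom of the alkyne that gains a bond: the cyclopropyl member has a cyclopropyl ring there, and the hydrogen member has a hydrogen. Each product is a bridged bicyclic lactone with C2 and C8 as bridgeheads. Three bridges join them: C3 and C9, C4 and C5, and the ester unit of ring oxygen and carbonyl carbon.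

The barriers are given at B3LYP-D3(BJ)/def2-SVP, in the gas phase, all of them; both kinds of energy rest on the geometries computed at B3LYP-D3(BJ)/def2-SVP, and the harmonic frequencies are computed there too; a gap is called only where it is larger than 1.0 kcal/mol; a barrier means, for both members, the height above the separated molecules; the free energies are for 298.15 K, each molecule taken as an ideal gas at 1 atm; from two separated molecules a barrier in free energy also counts the free motion that is lost when the two move as one at the saddle point, which the electronic energy leaves out. The cyclopropyl member's barrier stands at 17.4 kcal/mol and the hydrogen member's at 17.4 kcal/mol in electronic energy; to the tenth there is no gap: too close to call. In free energy, the cyclopropyl member has a barrier of 30.8 kcal/mol and the hydrogen member one of 28.9 kcal/mol, a gap of 1.9 kcal/mol with the hydrogen member as the lower. The change from electronic energy to free energy moves the cyclopropyl member's barrier by +13.4 kcal/mol and the hydrogen member's by +11.5 kcal/mol; taken as the hydrogen member's barrier less the cyclopropyl member's, the gap is 0.0 kcal/mol in electronic energy and -1.9 kcal/mol in free energy, a move of 1.9 kcal/mol. Among 533 counted pairs that 315 reactions of the class form, a barrier's move has a median size of 13.3 kcal/mol, a gap's move one of 0.6 kcal/mol, and eight of ten gaps move by no more than 1.9 kcal/mol; among the 344 pairs with a called gap in electronic energy the order is the same in free energy for 265, the other way round for 4 and too close to call for 75; the count takes in this pair too. Should a further pair of this class come up, take the gap in electronic energy as the estimate of the gap in free energy, usually to within 1.9 kcal/mol; a single barrier is another matter: its median move, 13.3 kcal/mol, is at least twice the gap's, 0.6 kcal/mol; the 1.9 kcal/mol comes from the spread of the gaps' moves and says nothing of the error of the harmonic treatment. Worked on this pair: a move of 1.9 kcal/mol, within the allowance of 1.9 kcal/mol; and an order that cannot be called in electronic energy is called in free energy: the lower barrier is the hydrogen member's.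

How often such an estimate holds was counted on some computed cases of the class; for further cases it may hold less often.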